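Which bonds change in this step, and what barrier does the calculation give for it?

Start with the groups on the reacting atoms, as drawn: `C[N+:9](=[CH2:2])[N-:4]C(=O)C(F)(F)F.Fc1cc(F)cc([C:7]#[CH:8])c1>>C[N:9]1[CH2:2][CH:8]=[C:7](c2cc(F)cc(F)c2)[N:4]1C(=O)C(F)(F)F`. The step drawn here, read from left to right, is a 1,3-dipolar cycloaddition of an azomethine imine to an alkyne. The left-hand molecule has a chain of three atoms, C2, N9 and N4, that takes part in the step. C2 is a methylene end, joined to N9 by a double bond. N9 carries a methyl group and the formal positive charge. N4 carries the formal negative charge and a trifluoroacetyl group, bonded through its carbonyl carbon. The other molecule is a terminal alkyne, with C7 and C8 sharing the triple bond. C7 bears a phenyl ring with two fluorine atoms, each meta to the alkyne, and C8 is the terminal carbon, bearing a hydrogen.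

Two bonds form. C2-C8 joins the methylene end to the terminal alkyne carbon, and N4-C7 joins the acylated nitrogen to the carbon that bears the aryl ring. C2-N9 drops to a single bond, and C8-C7 drops from a triple to a double bond. What is new in the product is a neutral ring of five atoms with no formal charges, its one carbon-carbon double bond carrying the aryl ring at one end and a hydrogen at the other.

Both barriers are electronic energies in the gas phase, counted from the separated molecules, on geometries from B3LYP-D3(BJ)/def2-SVP. This step's barrier reads 2.3 kcal/mol at B3LYP-D3(BJ)/def2-SVP and 7.5 kcal/mol at B3LYP-D3(BJ)/def2-TZVP, a move by +5.2 kcal/mol. The moves of 392 steps computed alike in its class have the median +4.2 kcal/mol; eight of ten of those steps lie between +3.2 kcal/mol and +5.2 kcal/mol: this step lies at the upper edge of that span. On a next step computed alike the B3LYP-D3(BJ)/def2-SVP barrier and the class's median together estimate the barrier that B3LYP-D3(BJ)/def2-TZVP would give, allowance 1.0 kcal/mol: the sum lay that near in eight of ten or more of the steps counted. With no median added, this step's two barriers, 2.3 kcal/mol and 7.5 kcal/mol, are 5.2 kcal/mol apart; the sum with the median, 6.5 kcal/mol, is 1.0 kcal/mol off, within the allowance. This step belongs to the 392 steps counted.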